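`C[Si:1](C)(C)[N:7](c1ccccc1)[CH:6]=[O:3]`

N7 in the reactant bears three groups: the trimethylsilyl group through Si1, a phenyl ring, and the formyl group through C6. C6 carries one hydrogen and a double bond to O3. The molecule is a formamide whose nitrogen holds no hydrogen. The step as drawn is `C[Si:1](C)(C)[N:7](c1ccccc1)[CH:6]=[O:3]>>C[Si:1](C)(C)[O:3]/[CH:6]=[N:7]/c1ccccc1`. As drawn, from left to right, this step is a 1,3-shift of a silyl group from nitrogen to oxygen.

Which atoms take part? The four reacting atoms form one chain: Si1, N7, C6, O3. Si1 stands at one end and O3 at the other, and in the reactant these two ends share no bond. Both sides of the reaction are neutral, and neither structure has a formal charge. The three methyl groups on Si1 appear unchanged on both sides, as do the phenyl ring on N7 and the hydrogen on C6.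

Which bonds of the reactant give way? Si1-N7 breaks. C6-O3 drops to a single bond.

What is new in the product? Si1-O3 is a new bond, and N7-C6 rises to a double bond. The trimethylsilyl group now sits on O3, which bears Si1 and C6. N7 bears the phenyl ring and its double bond to C6. C6 bears its hydrogen, O3 and N7. As drawn, the phenyl ring and O3 stand on opposite sides of the N7-C6 double bond.

Both barriers are electronic energies in the gas phase, counted from the reactant at its lowest located minimum, on geometries from B3LYP-D3(BJ)/def2-SVP. -0.2 kcal/mol: by so much this step's barrier moves from B3LYP-D3(BJ)/def2-SVP, 20.2 kcal/mol, to B3LYP-D3(BJ)/def2-TZVP, 20.0 kcal/mol. The class's own record, 77 steps computed alike: a median move of -0.5 kcal/mol, eight of ten from -0.9 kcal/mol to -0.1 kcal/mol: this step lies inside that span. What to allow for on a next step of this class computed alike: 0.4 kcal/mol around the barrier at B3LYP-D3(BJ)/def2-SVP with the class's median added, as in eight of ten or more of these steps. This step's own sum, 19.7 kcal/mol, misses its barrier at B3LYP-D3(BJ)/def2-TZVP by 0.3 kcal/mol: within the allowance.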